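In `C[Se@:9](=[O:4])[C@:2]1(C2CCCC2)CC[CH2:8]1>>C[Se:9][OH:4].C1CCC([C:2]2=[CH:8]CC2)C1`, the bonds to be made and broken are these: H8-O4 forms, H8-C8 breaks and C2-Se9 breaks. C8-C2 rises to a double bond, and Se9-O4 drops to a single bond. On the left, H8 stands on C8, the ring carbon next to C2; C2 also carries the cyclopentyl group and Se9. Se9 carries a methyl group and O4. On the right, the selenium atom keeps both, and O4 has gained H8 in `C[Se]O`. The carbon ring has four members on both sides.

As drawn, from left to right, this step is a selenoxide syn elimination.

How high is the saddle point of this step? Any answer needs a convention. The setting, unless another is named: electronic energy, ωB97M-V/def2-TZVP//B3LYP-D3(BJ)/def2-SVP, the gas phase, with a barrier measured from the reactant at its lowest located minimum. The calculation finds a barrier of 28.0 kcal/mol at ωB97M-V/def2-TZVP//B3LYP-D3(BJ)/def2-SVP in the gas phase, in electronic energy, above the reactant at its lowest located minimum.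

From where is that height counted? The count so far starts from the zero just named. The path of this step has a minimum of its own at its reactant end, and a count can start there too. That count yields a barrier of 27.6 kcal/mol at ωB97M-V/def2-TZVP//B3LYP-D3(BJ)/def2-SVP in the gas phase, in electronic energy, above the minimum at the reactant end of the path.

What do other levels of theory make of the same geometries? Side by side, the barrier in electronic energy above the reactant at its lowest located minimum in the gas phase, always with the saddle point and the minima on both sides as optimised at B3LYP-D3(BJ)/def2-SVP, comes to 20.2 kcal/mol at B3LYP-D3(BJ)/def2-SVP, 22.8 kcal/mol at B3LYP-D3(BJ)/def2-TZVP, 24.3 kcal/mol at PBE0-D3(BJ)/def2-TZVP, 25.6 kcal/mol at ωB97X-D/def2-SVP and 28.0 kcal/mol at ωB97M-V/def2-TZVP. The level at which those geometries were optimised serves as the reference for the shifts. From B3LYP-D3(BJ)/def2-SVP to B3LYP-D3(BJ)/def2-TZVP//B3LYP-D3(BJ)/def2-SVP the barrier, counted from the reactant at its lowest located minimum, rises by 2.6 kcal/mol; both barriers are in electronic energy in the gas phase. Taking the next level, from B3LYP-D3(BJ)/def2-SVP to PBE0-D3(BJ)/def2-TZVP//B3LYP-D3(BJ)/def2-SVP the barrier, counted from the reactant at its lowest located minimum, rises by 4.1 kcal/mol; both barriers are in electronic energy in the gas phase. Likewise, from B3LYP-D3(BJ)/def2-SVP to ωB97X-D/def2-SVP//B3LYP-D3(BJ)/def2-SVP the barrier, counted from the reactant at its lowest located minimum, rises by 5.4 kcal/mol; both barriers are in electronic energy in the gas phase.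

What happens to the barrier once a continuum medium surrounds the molecule? Four continuum models come in. At B3LYP-D3(BJ)/def2-SVP, in electronic energy, a conductor-like polarizable continuum model of acetonitrile in place of the gas phase raises the barrier, counted from the reactant at its lowest located minimum, by 2.5 kcal/mol. At B3LYP-D3(BJ)/def2-SVP, in electronic energy, the SMD (solvation model based on density) continuum model of acetonitrile in place of the gas phase raises the barrier, counted from the reactant at its lowest located minimum, by 1.9 kcal/mol. Next, at B3LYP-D3(BJ)/def2-SVP, in electronic energy, a conductor-like polarizable continuum model of toluene in place of the gas phase raises the barrier, counted from the reactant at its lowest located minimum, by 1.4 kcal/mol. Finally, at B3LYP-D3(BJ)/def2-SVP, in electronic energy, the SMD (solvation model based on density) continuum model of toluene in place of the gas phase moves the barrier, counted from the reactant at its lowest located minimum, by 0.7 kcal/mol: the two values count as about the same.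

Where does the step lead? The products are `C[Se]O` and `[CH:8]1=[C:2](C2CCCC2)CC1`, and `[CH:8]1=[C:2](C2CCCC2)CC1` holds the double bond between C2 and C8. The step has a reaction energy of -2.5 kcal/mol at B3LYP-D3(BJ)/def2-SVP in the gas phase, in electronic energy, between the minima at the two ends of the path. It also has a reaction energy of 0.0 kcal/mol at ωB97M-V/def2-TZVP//B3LYP-D3(BJ)/def2-SVP in the gas phase, in electronic energy, between the minima at the two ends of the path.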